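Swap the group on the very carbon that takes the new bond: what becomes of the barrier to ring closure? Here is one member of the pair, `C[C:4](=[O:8])[C-:9](C)[N+:2]#[C:5]c1ccc(F)cc1>>C[c:4]1[o:8][c:5](-c2ccc(F)cc2)[n:2][c:9]1C`, and here is the other, `COC(=O)C[C:5]#[N+:2][C-:9](C)[C:4](C)=[O:8]>>COC(=O)C[c:5]1[n:2][c:9](C)[c:4](C)[o:8]1`. Read the reactant along its chain, and you will see the same reacting atoms in both. C4 is a carbonyl carbon, double-bonded to O8 and carrying a methyl group. Beside it sits C9, with a formal negative charge and a methyl group of its own. C9 is bonded to N2, which has a formal positive charge, and N2 is triply bonded to C5. What has to happen? C5-O8 forms, and O8 is the atom that reaches across to C5. In the same step, C4-O8 drops to a single bond, N2-C5 drops from a triple to a double bond and C9-C4 gains double-bond character. The product as drawn is a five-membered ring with one oxygen and one nitrogen in it.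

Now find the difference. C5 carries a 4-fluorophenyl group in one member and a (methoxycarbonyl)methyl group in the other, and everything else is identical. That places the change directly on an atom that gains a bond. What does it do to the barrier, and what differs at the transition state?

Keep in mind the setting, unless another is named: electronic energy, ωB97M-V/def2-TZVP//B3LYP-D3(BJ)/def2-SVP, the gas phase, with a barrier measured from the reactant at its lowest located minimum. What barrier does each member have? The calculation finds that from the 4-fluorophenyl member to the (methoxycarbonyl)methyl member the barrier in electronic energy above the reactant at its lowest located minimum at ωB97M-V/def2-TZVP//B3LYP-D3(BJ)/def2-SVP in the gas phase goes down by 1.3 kcal/mol, from 4.3 kcal/mol to 3.0 kcal/mol. The functional behind the geometries gives a pair of its own: the barrier in electronic energy above the reactant at its lowest located minimum at B3LYP-D3(BJ)/def2-SVP in the gas phase for the 4-fluorophenyl member, 3.2 kcal/mol, is lower than that for the (methoxycarbonyl)methyl member, 4.3 kcal/mol.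

Now turn to the transition states, and settle one convention: the charges are IAO charges and the bond orders are of Wiberg's kind, in the IAO basis, at B3LYP-D3(BJ)/def2-SVP. The bond to ask about is the one that ends on the changed carbon, C5-O8. How far has it come in each member? C5-O8 has made 8% of its change in bond order at the transition state of the 4-fluorophenyl member, and C5-O8 has made 13% of its change in bond order at the transition state of the (methoxycarbonyl)methyl member. Where on the path does each saddle point stand? The transition state is early in both members. What charge sits on C5, the atom carrying the new group? The charge on C5 at the transition state of the 4-fluorophenyl member, 0.20 e, is more positive than that at the transition state of the (methoxycarbonyl)methyl member, 0.10 e. And at the other end of the new bond, on O8? The charge on O8 at the transition state of the (methoxycarbonyl)methyl member, -0.45 e, is more positive than that at the transition state of the 4-fluorophenyl member, -0.49 e. Where does the step end? For the whole ring closure, the reaction energy in electronic energy between the reactant and the product, each at its lowest located minimum at ωB97M-V/def2-TZVP//B3LYP-D3(BJ)/def2-SVP in the gas phase for the 4-fluorophenyl member, -50.7 kcal/mol, and that for the (methoxycarbonyl)methyl member, -49.7 kcal/mol, are about the same. Does the charge on O8 go along with the barrier here? In this pair the lower barrier in electronic energy above the reactant at its lowest located minimum at ωB97M-V/def2-TZVP//B3LYP-D3(BJ)/def2-SVP in the gas phase goes with the less negative charge on O8 at the transition state.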